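Which bonds change when this brominated diene meets formaldehyde, and what correction does the step carry?

Start with the drawing: `Br[C:5]([CH:7]=[CH2:3])=[CH2:6].[CH2:8]=[O:9]>>Br[C:5]1=[CH:7][CH2:3][CH2:8][O:9][CH2:6]1`. Bromine sits on C5, an inner carbon of the diene `[CH2:3]=[CH:7][C:5](=[CH2:6])Br`, and hydrogen alone sits on C7, the other inner carbon. The reacting ends of the diene, C3 and C6, are methylene carbons. In formaldehyde, `[CH2:8]=[O:9]`, the methylene carbon C8 carries a double bond to O9.

As drawn, from left to right, this step is a hetero-Diels-Alder reaction of a diene with a heterodienophile.

The left side holds two molecules. The right side holds one, `Br[C:5]1=[CH:7][CH2:3][CH2:8][O:9][CH2:6]1`, a six-membered ring with one oxygen in it. Two bonds are new on the product side. C6-O9 forms at the methylene end next to the bromine-bearing carbon, and C3-C8 forms at the other methylene end. Three drawn double bonds are gone: C3-C7 drops to a single bond, C5-C6 drops to a single bond, and C8-O9 drops to a single bond. C7-C5 rises to a double bond, with bromine on its C5 end.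

Each reaction energy is the difference between the separate, relaxed molecules of the two sides: what the product side has, less what the reactant side has; geometries, harmonic frequencies and energies are all computed at B3LYP-D3(BJ)/def2-SVP in the gas phase; throughout this class two molecules become one. This step has an electronic reaction energy of -32.8 kcal/mol; with zero-point energy it stands at -26.3 kcal/mol: a correction of +6.5 kcal/mol. Zero-point energy is what vibrations hold even at absolute zero; two molecules end as one, so free motion has turned into further vibrations, and the product side holds more zero-point energy. Across all classes, over 22,029 computed steps in which two molecules become one (none larger than 28 non-hydrogen atoms), the corrections centre on a median of +4.5 kcal/mol, with four in five between +3.4 kcal/mol and +5.6 kcal/mol; so a step of no known class is estimated by its electronic reaction energy plus 4.5 kcal/mol, with 1.1 kcal/mol as the margin. That count is mostly of cycloadditions, though, and a whole class of any kind can lie outside its margin. +5.0 kcal/mol is the median correction of 648 counted steps of this one class; four in five of them lie from +3.4 kcal/mol to +5.7 kcal/mol; the step told here stands over that range. The class's rule gives a further step's reaction energy with zero-point energy as its electronic reaction energy plus 5.0 kcal/mol, give or take 1.6 kcal/mol, that range's farthest reach from its median; what the margin covers is the correction's spread, not the error of a reaction energy. For this step the count of molecules alone leads to -28.3 kcal/mol, the calculation to -26.3 kcal/mol: a gap of 2.0 kcal/mol, outside the count's margin of 1.1 kcal/mol. The class's rule, worked likewise: -32.8 kcal/mol plus 5.0 kcal/mol gives -27.8 kcal/mol, 1.5 kcal/mol from the computed -26.3 kcal/mol, inside the class's margin of 1.6 kcal/mol; here the class's rule comes nearer; since the class's margin is the longer side of the class's range, a step beyond the end nearer the median can still lie inside that margin.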